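How close can a forecast made from the drawing alone come to the barrier and the transition state of this step?

Start with what the forecaster could see: the structures, the bonds that change, the level and the medium. It could see no number of the calculation, no energy and no length. Here is the step as it was drawn: `c1coc([S@@:4]([CH2:7][CH:5]=[CH2:1])=[O:9])c1>>c1coc([S:4][O:9][CH2:1][CH:5]=[CH2:7])c1`

The step drawn here, read from left to right, is a [2,3]-sigmatropic rearrangement of an allylic sulfoxide or selenoxide (the Mislow-Evans type).

Read the left side slowly. S4 carries the furan ring, the oxygen O9 and the methylene carbon C7. C7 is joined to C5, and C5 is joined to the end carbon C1 by the double bond of the allyl chain. On the right side, O9 sits between S4 and C1, and the allyl chain now hangs from O9 by its other end. So C1-O9 forms and C7-S4 breaks. In the drawing, C1-C5 drops to a single bond, C5-C7 rises to a double bond, and S4-O9 drops to a single bond. The reacting atoms S4, O9, C1, C5 and C7 form a ring of five atoms at the transition state.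

Now take the forecaster's reasoning. The forecaster pictured a single concerted shift through a tight cyclic transition state. It reasoned that nothing on the allyl terminus offers extra stabilization. The forecaster thought that the allyl part should pass through a delocalized and nearly symmetric state. From this the forecaster guessed a figure for the barrier. The forming bond C1-O9 was expected to be long but clearly engaged at the transition state. The breaking bond C7-S4 was expected to be stretched well past its normal length. The forecaster judged the two bond changes to be well balanced, and it expected a central transition state.

Let us turn to the calculation. Unless the sentence names something else, read every energy as electronic energy at ωB97M-V/def2-TZVP on geometries from B3LYP-D3(BJ)/def2-SVP in the gas phase and every barrier as measured from the minimum at the reactant end of the path. For the two ends of the step, the calculation gives a reaction energy of -3.8 kcal/mol at ωB97M-V/def2-TZVP//B3LYP-D3(BJ)/def2-SVP in the gas phase, in electronic energy, between the minima at the two ends of the path. The climb between them comes out as a 23.4 kcal/mol barrier at ωB97M-V/def2-TZVP//B3LYP-D3(BJ)/def2-SVP in the gas phase, in electronic energy, above the minimum at the reactant end of the path. The blind forecast of 24.0 kcal/mol for the barrier in electronic energy above the minimum at the reactant end of the path at ωB97M-V/def2-TZVP//B3LYP-D3(BJ)/def2-SVP in the gas phase came out 0.6 kcal/mol too high, which counts as a hit.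

The path runs in one stage, and the saddle point on it has a single imaginary frequency of 256i cm-1. Take the breaking bond next, with C7-S4 measuring 1.90 Å at the reactant end of the path. The optimised transition state then has C7-S4 measuring 2.49 Å at the transition state. The forecast of 2.35 Å for C7-S4 came out 0.14 Å too short, which counts as a hit.

On the forming side, the same structure has C1-O9 measuring 2.12 Å, and the finished bond has C1-O9 measuring 1.43 Å at the product end of the path. The blind forecast of 2.05 Å for C1-O9 at the transition state came out 0.07 Å too short, which counts as a hit.

Lengths are one measure, and electron counts are another. The bond orders are of Wiberg's kind, in the IAO basis and the charges are IAO charges, at B3LYP-D3(BJ)/def2-SVP. The sulfur atom appears as S4 with a charge of 1.06 e at the reactant end of the path, beside S4 with a charge of 0.73 e at the transition state. The oxygen atom appears as O9 with a charge of -0.86 e at the reactant end of the path, beside O9 with a charge of -0.70 e at the transition state.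

Inside the allyl chain, the structure shows a bond order of 1.47 for C5-C7 and a bond order of 1.49 for C1-C5. Beside them stands a bond order of 1.17 for S4-O9. The two bonds drawn as forming and breaking show a bond order of 0.33 for C1-O9 and a bond order of 0.32 for C7-S4. C1-O9 stands at 33% of its change in bond order, while C7-S4 stands at 59% of its change in bond order. At the transition state, C7-S4 is further along than C1-O9. By this measure, the two bond changes are less well balanced than the forecaster expected. On average the two forming and breaking bonds stand at 46% of their change in bond order at the transition state, and the step has a synchronicity of 0.72 at the transition state. The blind forecast that the transition state would be central holds: this is a central transition state.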